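Notes on `C[C:1]1=[CH:8][C@@H:9](C)[N:2]=[N:6][CH2:4]1>>C[C:1](/[CH:8]=[CH:9]/C)=[CH2:4].[N:2]#[N:6]`: the bonds to break are C9-N2 and C4-N6. As drawn, from left to right, this step is a retro-Diels-Alder loss of dinitrogen from a 3,6-dihydropyridazine to a diene. Left side: one molecule, `C[C:1]1=[CH:8][C@@H:9](C)[N:2]=[N:6][CH2:4]1`, a six-membered ring running C1, C8, C9, N2, N6, C4 and back to C1, with a carbon-carbon double bond between C1 and C8 and a nitrogen-nitrogen double bond between N2 and N6. Right side: two molecules, the open-chain diene `[CH2:4]=[C:1](C)/[CH:8]=[CH:9]/C` and dinitrogen, `[N:2]#[N:6]`. No new bond joins two atoms that were apart. C9-C8 rises to a double bond, C1-C4 rises to a double bond, C8-C1 drops to a single bond, and N6-N2 becomes the triple bond of dinitrogen. C9 is a stereocentre bearing a methyl group and one hydrogen, C4 has two hydrogens, C1 has a methyl group and C8 has one hydrogen. In the diene, the double bond between C8 and C9 is drawn trans, and C4 is a methylene end.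

A reaction energy is the difference between the separate, relaxed molecules of the two sides; the energies are electronic, in the gas phase; both levels are run on one set of geometries, from B3LYP-D3(BJ)/def2-SVP. This step's reaction energy reads -31.7 kcal/mol at B3LYP-D3(BJ)/def2-SVP and -37.7 kcal/mol at B3LYP-D3(BJ)/def2-TZVP; the shift is -6.0 kcal/mol. For this class (345 counted steps), the median shift is -6.1 kcal/mol and eight of ten fall between -6.6 kcal/mol and -5.5 kcal/mol; this step, one of those counted, lies inside that span. On a further step of the class, its reaction energy at B3LYP-D3(BJ)/def2-SVP less 6.1 kcal/mol stands for the one at B3LYP-D3(BJ)/def2-TZVP, usually to within 0.6 kcal/mol, as far as that span reaches from the median; the margin is on the shift between the two levels alone, not on how accurate either level is. Applied to this step, the rule turns -31.7 kcal/mol into -37.8 kcal/mol (less 6.1 kcal/mol); the value computed at B3LYP-D3(BJ)/def2-TZVP is -37.7 kcal/mol, 0.1 kcal/mol away, inside the margin.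

How often such an estimate holds was counted on some computed cases of the class; for further cases it may hold less often.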